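`C1C[N:2](CCC1C)C[C@H](O)[C@@]12C(C)([C@@H](CC1=O)CC2)C.C[CH2:3][Br:8]`

Two bonds are at stake, N2-C3 and C3-Br8, in the step as drawn: `C1C[N:2](CCC1C)C[C@H](O)[C@@]12C(C)([C@@H](CC1=O)CC2)C.C[CH2:3][Br:8]>>CC1(C)[C@@H]2CC[C@@]1([C@@H](O)C[N@+:2]1([CH2:3]C)CC[C@H](C)CC1)C(=O)C2.[Br-:8]`. N2-C3 forms between the ring nitrogen of the substrate and the methylene carbon C3 of the bromoethane. C3-Br8 breaks, and Br8 appears as bromide. N2 has three carbon neighbours in the substrate and four in the product, where it bears a formal positive charge; the ketone and the hydroxyl group stand unchanged on both sides of the arrow. As drawn, the step is a displacement of halide from an alkyl halide by a tertiary amine.

What has to be known before a figure for the barrier of this step means anything? Which kind of energy is it, and where does the count begin? One saddle point can carry several correct numbers, and each must say what it is.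

A convention comes first: gas-phase electronic energy is meant, counted from the separate molecules, unless said otherwise. A neural network potential named OrbMol v2 yielded both energies and geometries.

How high is the saddle point in the barest accounting? It carries a barrier of 25.5 kcal/mol, in electronic energy, above the separate molecules. What does that number leave out? It holds no zero-point energy, no enthalpy term and no entropy. The treatment of low modes after Grimme gives each vibration an entropy between that of a harmonic oscillator and that of a free rotor, the closer to the rotor the softer the vibration, while zero-point energy and enthalpy stay harmonic. On that footing the calculation arrives at a barrier of 39.6 kcal/mol, in free energy (298 K and 1 atm, low modes after Grimme), above the separate molecules. In free energy, the barrier from the isolated molecules is 14.1 kcal/mol above its value in electronic energy. The barrier belongs to one initial conformer.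

Is the zero itself beyond question? Two partners can be counted apart or as the one pair they form, and a sceptic asks for both. For the pair, the calculation reports a barrier of 28.8 kcal/mol, in electronic energy, above the two partners' complex. Counting from the complex of both partners instead of the isolated molecules adds 3.3 kcal/mol to the electronic barrier. The free-energy count for the pair comes to a barrier of 30.8 kcal/mol, in free energy, above the complex of both partners. The potential was fitted to ωB97M-V/def2-TZVPD.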